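On `c1ccc(O[C:1]2=[CH:6][C@@H:8]3CC[C@H:4]2[C:7]3=[O:2])cc1` a phenoxy group sits on C1, which is doubly bonded to C6, and C6 carries one hydrogen. C4 is the neighbour of C1, and C8 is the neighbour of C6. These two are the bridgeheads: each carries one hydrogen, each is bonded to one methylene group, and each is bonded to the carbonyl carbon C7. The two methylene groups are bonded to each other and carry no substituent. C7 has O2 as its only other partner. The phenyl ring is attached through the ether oxygen and is unsubstituted. So three links join C4 and C8: C7 alone, the alkene pair C1 and C6, and the two methylene groups. Read as rings, the ketone holds a six-membered carbocycle spanned by the one-carbon carbonyl link.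

The whole change as drawn: `c1ccc(O[C:1]2=[CH:6][C@@H:8]3CC[C@H:4]2[C:7]3=[O:2])cc1>>[O+:2]#[C-:7].c1ccc(O[C:1]2=[CH:4]CC[CH:8]=[CH:6]2)cc1`.

The step drawn here, read from left to right, is a cheletropic loss of carbon monoxide from a cyclic ketone to a diene.

Going through the atoms from left to right, C8-C7 breaks and C4-C7 breaks. C7 leaves with O2 as carbon monoxide, drawn with a plus charge on O2 and a minus charge on C7. C7-O2 is a double bond in the ketone and a triple bond in carbon monoxide. No bond forms between atoms that were apart. Every other change is a change of order between atoms already bonded. C8-C6 rises to a double bond. C1-C4 rises to a double bond. C6-C1 drops to a single bond.

The carbocycle left behind keeps six members. In `c1ccc(O[C:1]2=[CH:4]CC[CH:8]=[CH:6]2)cc1`, C4, C1, C6 and C8 run in a row as the diene, with the double bonds at the two ends of the row and the single bond in the middle. The two methylene groups close the ring. The phenoxy group stays on C1, which is now an inner carbon of the diene, next to C6 and its hydrogen. C4 and C8, the two carbons that lose C7, are the outer carbons of the diene, and each keeps its hydrogen and its methylene neighbour.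

How far have C8-C7 and C4-C7 come at the saddle point?

How far a bond has come means the share that it has made of its change in Wiberg bond order between the path's two ends; energies are electronic, at B3LYP-D3(BJ)/def2-SVP, in the gas phase, counted from the minimum at the reactant end of the path. The step has a barrier of 32.6 kcal/mol and a reaction energy of +5.1 kcal/mol. At the saddle point C8-C7 measures 2.10 Å (bond order 0.40) and C4-C7 measures 2.10 Å (bond order 0.40). At the saddle point the two breaking bonds have come 56% of their way on the mean; its class, 333 steps computed alike, has a median of 58%, with eight of ten from 56% to 60%: this step lies at the lower edge of that span, within a point of its end. Of these steps the half with a reaction energy of +28.4 kcal/mol or under has its saddle points at a median of 57%, the other half at 58%: within a point of each other: in this class the two halves do not part; this step is of the less uphill half. Its class beside two others computed alike, in the order of their median reaction energies; each gives that median and the median of how far the bonds have come at the saddle points: 123 steps of the kind a 1,3-dipolar cycloaddition of an azomethine ylide to an alkyne: -67.2 kcal/mol, 21%; 142 steps of the kind a loss of carbon dioxide from a beta-lactone ([2+2] cycloreversion to an alkene): -14.7 kcal/mol, 59%; this step's own class, 333 steps: +28.4 kcal/mol, 58%. In this step's class the bonds have come within 2 points of the class's median in eight of ten or more of the steps: so much to allow for on a next step of the class.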